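This molecule is a string of rings: a methyl oxazole sits on a benzene ring, that benzene is fused to a saturated ring holding a nitrogen, and from that nitrogen a propyl chain runs to a sulfur on a triazole, which carries a pyrrole with a methyl on its nitrogen. Here is the drawing: `c1nc(-c2ccc3c(c2)CCN(CCCSc2[n:8]([CH3:5])[c:4]([n:2]n2)-[c:7]2[n:3]([CH3:9])cc[cH:1]2)CC3)oc1C` The moving part is C7-C4, the bond from the pyrrole to the triazole. What happens here is the passage of two linked aromatic rings through one plane. Next to the axis, N3 bears a methyl group, C1 bears a hydrogen, N8 bears a methyl group and N2 is bare. Going through the plane brings N3 past N2 and C1 past N8. A forecast came first, from the drawing alone, and the run came after. Behind both geometries and energies stands OrbMol v2, which is a neural network potential.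

The forecaster noted that each ring around the moving bond carried a methyl on a nitrogen beside it, and reasoned that rings of this size splay their outer angles, leaving the neighbours further apart and the clash moderate. The forecaster judged the contact of the N3 methyl with N2 mild, perhaps even faintly attractive, as the lone pair of N2 could accept a weak contact from the methyl hydrogens. The real strain was placed on the other edge, where H1 pressed against the methyl on N8, tight but still only a hydrogen against a methyl, and the passage with both methyls facing each other looked far worse. Conjugation between the electron-rich pyrrole and the electron-poor triazole was taken to favour flatness and offset much of that strain, which pointed to a minimum twisted but short of perpendicular. The cost of crossing the plane was reckoned as the repulsion at H1 minus the conjugation gained, eased further as C1 and N8 leaned apart, which suggested a small barrier. The thioether chain and the rest of the molecule were dismissed as too distant to matter.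

Now the geometry from the run. The twist about C7-C4 goes from about 35° through 2° at the top of the barrier to about 30°. The dihedral angle N3-C7-C4-N8 is 180° at the top of the barrier. C7-C4 keeps the value 1.45 Å from start to end. The angle C1-C7-C4 runs from 130° through 131° at the top of the barrier to 130°. Hydrogens to track: H9 on the methyl of N3, H1 on C1, H5 on the methyl of N8. At the top of the barrier, where N3 meets N2, H9···N2 is down to 2.61 Å. On the edge where C1 faces N8, the closest contact at the top of the barrier is H1···H5 at 2.20 Å. Then the energies. Energies are gas-phase electronic energy, counted from the first minimum. The path involves a climb of 1.2 kcal/mol to the saddle point. The path started from a single initial conformer. The end lies at 0.0 kcal/mol against the start, which counts as level. The potential aims to copy ωB97M-V with def2-TZVPD. Now the verdicts. For the barrier the guess came to 2.5 kcal/mol, 1.3 kcal/mol too high. The guess for the twist at the start, 43°, lay about 8° too wide. The passage with N3 facing N8 was not computed.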